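`N#C[S@:1](=O)[O:5][CH2:2][C:3]#[CH:8]`

The sulfur S1 of `N#C[S@:1](=O)[O:5][CH2:2][C:3]#[CH:8]` bears a cyano group, an oxo oxygen and the single-bonded oxygen O5; O5 is joined to the methylene carbon C2, and C2 to the alkyne carbon C3, whose triple bond ends at C8, a carbon carrying one hydrogen. The product is `N#C[S@@:1](=O)([CH:8]=[C:3]=[CH2:2])=[O:5]`. As drawn, from left to right, this step is a [2,3] rearrangement of a propargyl sulfinate to an allenyl sulfone. In the product, S1 has four substituents: the cyano group, two oxo oxygens, of which O5 is one, and C8. The C8-S1 bond is new. The C2-O5 bond is gone, and C2 is a methylene end with two hydrogens, bonded to C3 alone. The O5-S1 bond rises to a double bond, and the C3-C2 bond rises to a double bond. The C8-C3 bond, triple on the reactant side, is drawn double on the product side, with C3 as the middle carbon of the allene and C8 bearing sulfur and one hydrogen.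

All energies are electronic energies in the gas phase; both levels are run on one set of geometries, from B3LYP-D3(BJ)/def2-SVP; reaction energies are differences between the reactant and the product, each at its lowest located minimum. The reaction energy of this step is 3.0 kcal/mol at B3LYP/def2-SVP, 2.6 kcal/mol at B3LYP-D3(BJ)/def2-SVP; the shift is -0.4 kcal/mol. Within the class, over 78 counted steps, the same change of level shifts the reaction energy by -2.6 kcal/mol in the median, by -4.3 kcal/mol to -0.1 kcal/mol in eight of ten; this step is among those counted and lies inside that span. On a further step of the class, its reaction energy at B3LYP/def2-SVP less 2.6 kcal/mol stands for the one at B3LYP-D3(BJ)/def2-SVP; the margin is 2.5 kcal/mol (how far the span above reaches from its median); the margin is on the shift between the two levels alone, not on how accurate either level is. Applied to this step, the rule turns 3.0 kcal/mol into 0.4 kcal/mol (less 2.6 kcal/mol); the calculation at B3LYP-D3(BJ)/def2-SVP has 2.6 kcal/mol; the difference, 2.2 kcal/mol, is inside the margin. Oxidised sulfur needs a larger basis than def2-SVP. With the geometries unchanged, a better level, ωB97M-V/def2-TZVP, gives this step a reaction energy of -10.1 kcal/mol. In electronic energy the step is therefore downhill, not uphill.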